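Which groups sit at the reacting atoms of `C[Si](C)(C)C[C:8]#[N+:2][CH-:7][C:1](C)=[CH2:9]>>C[Si](C)(C)C[C:8]1=[N:2][CH:7]=[C:1](C)[CH2:9]1`? In the reactant, C8 carries a trimethylsilylmethyl group and is triple-bonded to N2, which bears the formal positive charge. C7, bonded to N2, bears one hydrogen and the formal negative charge. C1 carries a methyl group and is double-bonded to C9, a methylene end. As drawn, from left to right, this step is a 1,5-electrocyclisation of a C-vinyl nitrile ylide.

Which bonds change along the chain of these five atoms? C8-C9 forms, joining the two ends of the chain. C7-C1 rises to a double bond, and C1-C9 drops to a single bond.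

What is new in the product? The structure `C[C:1]1=[CH:7][N:2]=[C:8](C[Si](C)(C)C)[CH2:9]1` holds a five-membered ring of four carbons and one nitrogen, and it carries no formal charges. C8 now stands in a carbon-nitrogen double bond, and C9 is a ring methylene.

Both barriers are electronic energies in the gas phase, counted from the reactant at its lowest located minimum, on geometries from B3LYP-D3(BJ)/def2-SVP. Between B3LYP-D3(BJ)/def2-SVP and ωB97M-V/def2-TZVP this step's barrier moves by -3.2 kcal/mol: from 12.7 kcal/mol to 9.5 kcal/mol. The 73 steps of its class computed alike show -2.7 kcal/mol in the median for that change, eight of ten between -3.4 kcal/mol and -2.1 kcal/mol: this step lies inside that span. For a next step computed alike expect the barrier at ωB97M-V/def2-TZVP within 0.7 kcal/mol of its barrier at B3LYP-D3(BJ)/def2-SVP plus the class's median: of the steps counted, eight of ten or more bear that out. Left as it stands, this step's 12.7 kcal/mol at B3LYP-D3(BJ)/def2-SVP lies 3.2 kcal/mol from its barrier at ωB97M-V/def2-TZVP; the class's median added gives a sum of 10.0 kcal/mol, 0.5 kcal/mol away: within the allowance. None of the 73 steps counted is this step.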